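The forecaster saw two drawn structures, the list of the bonds that change, and the level and medium of the calculation; it saw no computed length, bond order, charge or energy. The reactant is `C[C@:1]1([C@H:8](C)[O:7]N)C[O:3]1`, the product `C[C@:1]1([O:7]N)C[O:3][C@@H:8]1C`. In the reactant C1 belongs to a three-membered ring with O3 and a methylene carbon, and it bears a methyl group and C8. C8 bears a hydrogen, a methyl group and O7, and O7 bears the amino group. In the product O7 with its amino group stands on C1, and O3 stands on C8, so the ring now has four members: C1, the methylene carbon, O3 and C8. Between the two pictures C1-O7 forms and C8-O3 forms, while C1-O3 breaks and C8-O7 breaks. The bond between C1 and C8 is present on both sides, and the four reacting atoms C1, O3, C8 and O7 make up a ring of four atoms at the transition state.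

The forecaster pictured the step as two coupled substitutions on neighbouring carbons, each oxygen displacing the other with no charged intermediate. The forecaster reasoned that each oxygen would have to stand roughly collinear with the bond it displaces while the two carbons stay tied to one another. It reasoned that no surroundings would be there to steady the partial charges expected on O3 and O7. The forecaster thought that the two methyl groups would give some help to the carbons, and it thought that the amino group would make O7 serviceable both as the entering and as the leaving oxygen. The forecaster judged that this help would not remove the cost of a double displacement in so small a ring, and it therefore expected a high barrier. The forecaster argued that both sides have the same number and kind of bonds and rings of like energy content, so that the step should have hardly any driving force. The forecaster concluded that the transition state should therefore be central. It expected C1-O3 to be stretched but not gone there, and it expected C1-O7 to be the longer of the two contacts at C1.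

Bond orders (Wiberg, IAO basis) and IAO charges are ours, at B3LYP-D3(BJ)/def2-SVP on the geometries of the RGD1 data set. The saddle point and the energies are that set's own: electronic energies at B3LYP-D3/TZVP in the gas phase, each side as the set optimised it. The set assigned the saddle point to this reaction with a trained classifier, and it reports no path followed from it at a DFT level.

The geometry comes before the energies. At C1 the calculation gives C1-O3 at 2.00 Å at the transition state and C1-O7 at 1.86 Å. The calculation thus does not bear out the guess that C1-O7 would be the longer of the two contacts. At C8 it gives C8-O7 at 2.02 Å and C8-O3 at 2.24 Å. The bond orders put the same four contacts on a common scale: for the two forming bonds, the bond order of C8-O3 at the transition state, 0.29, is smaller than that of C1-O7, 0.44. For the two breaking bonds, the bond order of C8-O7 at the transition state, 0.34, is larger than that of C1-O3, 0.25. As shares of the change between reactant and product, C1-O3 has made 75% of its change in bond order at the transition state, and C1-O7 has made 45% of its change in bond order. For the pair at C8, C8-O7 has made 65% of its change in bond order, and C8-O3 has made 28% of its change in bond order. Over the whole set, the four forming and breaking bonds have made 53% of their change in bond order on average. The calculation also gives a synchronicity of 0.79 at the transition state. The charges show where the electrons sit in the four-atom ring: the calculation gives -0.59 e on O3 at the transition state and -0.40 e on O7. The two carbons carry 0.23 e on C1 and 0.13 e on C8.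

The energies come next. The calculation gives a 63.8 kcal/mol barrier above the reactant. For the two sides set against one another it gives a reaction energy that comes to 0.3 kcal/mol. For the back reaction it gives a reverse barrier of 63.5 kcal/mol above the product.

The verdicts are taken item by item. On the height of the saddle point: the blind forecast of 45.0 kcal/mol for the barrier lies 18.8 kcal/mol under the calculated value. On the breaking bond at C1: the blind forecast of 1.95 Å for C1-O3 at the transition state is 0.05 Å shorter than the calculated value and counts as a hit. On the forming bond at C1: the forecast of 2.05 Å for C1-O7 is 0.19 Å longer than the calculated value. On the position of the saddle point: the blind forecast that the transition state would be central holds: the transition state is central.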